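Notes to self on what "the barrier" of this cycloaddition means. Start from the drawings: `CS/[CH:4]=[CH:2]/[C:7](C)=[CH2:1].[CH2:5]=[CH2:9]>>CS[C@@H:4]1[CH:2]=[C:7](C)[CH2:1][CH2:5][CH2:9]1`. The diene `[CH2:1]=[C:7](C)/[CH:2]=[CH:4]/SC` carries a methylthio group on the terminal carbon C4 and a methyl group on the inner carbon C7; the other terminus, C1, is a plain methylene end. The partner `[CH2:5]=[CH2:9]` has nothing but hydrogens on C5 and C9. C1-C5 forms and C4-C9 forms, and the product `CS[C@@H:4]1[CH:2]=[C:7](C)[CH2:1][CH2:5][CH2:9]1` is a cyclohexene. C7-C2 rises to a double bond. C1-C7 drops to a single bond, and the same goes for C2-C4 and C5-C9.

Before any number, the blind reasoning. The forecaster reasoned that the sulfur lone pair and the methyl group should make the diene a better electron donor. It reasoned that the bare alkene partner would leave the orbital gap wide, so that the climb should stay close to that of an unsubstituted diene. For the reaction energy the forecaster argued that trading two pi bonds for two sigma bonds in a relaxed ring should release a lot of energy. It thought that the lost conjugation with sulfur would take a bit away, while the trisubstituted alkene of the product should give a bit back.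

Convention for everything below: energies are given in electronic energy at ωB97M-V/def2-TZVP//B3LYP-D3(BJ)/def2-SVP in the gas phase, unless something else is named, and a barrier is counted from the separated molecules. For the saddle point the calculation finds a 22.5 kcal/mol barrier in electronic energy above the separated molecules at ωB97M-V/def2-TZVP//B3LYP-D3(BJ)/def2-SVP in the gas phase. The blind forecast of 23.0 kcal/mol for the barrier in electronic energy above the separated molecules at ωB97M-V/def2-TZVP//B3LYP-D3(BJ)/def2-SVP in the gas phase was 0.5 kcal/mol too high, which counts as a hit. On the other side of the hill stands a reaction energy in electronic energy between the separate, relaxed molecules of the two sides at ωB97M-V/def2-TZVP//B3LYP-D3(BJ)/def2-SVP in the gas phase that comes to -47.5 kcal/mol. As for the energy released, the blind forecast of -40.0 kcal/mol for the reaction energy in electronic energy between the separate, relaxed molecules of the two sides at ωB97M-V/def2-TZVP//B3LYP-D3(BJ)/def2-SVP in the gas phase was 7.5 kcal/mol too high.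

Now the zero. The two partners form a complex on their way in, and from there the same saddle point has a 25.0 kcal/mol barrier in electronic energy above the complex of the two partners at ωB97M-V/def2-TZVP//B3LYP-D3(BJ)/def2-SVP in the gas phase. At the geometry's own level, counted from the complex of the two partners the barrier in electronic energy at B3LYP-D3(BJ)/def2-SVP in the gas phase is 3.4 kcal/mol higher than counted from the separated molecules. One caution: in a basis of this size each partner borrows the other's basis functions once the two are close, which lowers the complex and the transition state by a few kcal/mol against the separated molecules (basis-set superposition).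

Next the level of theory, geometries untouched: with the saddle point and the minima on both sides kept as optimised at B3LYP-D3(BJ)/def2-SVP, the barrier in electronic energy above the separated molecules in the gas phase comes to 16.0 kcal/mol at B3LYP-D3(BJ)/def2-SVP, 21.7 kcal/mol at ωB97X-D/6-311+G(d,p), 23.1 kcal/mol at ωB97X-D/def2-TZVP and 22.5 kcal/mol at ωB97M-V/def2-TZVP. Written as shifts, in electronic energy in the gas phase, the change from B3LYP-D3(BJ)/def2-SVP to ωB97X-D/6-311+G(d,p)//B3LYP-D3(BJ)/def2-SVP raises the barrier, counted from the separated molecules, by 5.7 kcal/mol. Likewise, in electronic energy in the gas phase, the change from B3LYP-D3(BJ)/def2-SVP to ωB97X-D/def2-TZVP//B3LYP-D3(BJ)/def2-SVP raises the barrier, counted from the separated molecules, by 7.1 kcal/mol.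

The medium comes at the end. For the toluene continuum, going from the gas phase to a conductor-like polarizable continuum model of toluene at B3LYP-D3(BJ)/def2-SVP, in electronic energy, moves the barrier, counted from the separated molecules, by 0.6 kcal/mol, which counts as about the same. With the other toluene model, going from the gas phase to the SMD (solvation model based on density) continuum model of toluene at B3LYP-D3(BJ)/def2-SVP, in electronic energy, moves the barrier, counted from the separated molecules, by 0.2 kcal/mol, which counts as about the same. For acetonitrile, going from the gas phase to the SMD (solvation model based on density) continuum model of acetonitrile at B3LYP-D3(BJ)/def2-SVP, in electronic energy, moves the barrier, counted from the separated molecules, by 0.0 kcal/mol, which counts as about the same.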